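Which bonds change in the step `C[C:7]#[N+:4][N-:6][C:3](C(F)(F)F)=[CH2:1]>>C[C:7]1=[N:4][N:6]=[C:3](C(F)(F)F)[CH2:1]1`, and where does this step stand in its class? As drawn, from left to right, this step is a 1,5-electrocyclisation of an N-vinyl nitrile imine. One bond has to be made, C7-C1, and none is broken outright. C7-N4, a triple bond in the reactant, drops to a double bond. C3-C1, the double bond of the reactant, drops to a single bond. N6-C3, a single bond in the reactant, rises to a double bond. The reactant is an open chain, linked C7, N4, N6, C3, C1, with a methyl group on C7, the trifluoromethyl group on C3 and a methylene end at C1. It carries formal charges: plus on N4, minus on N6. C7 has two partners in the reactant, the methyl group and N4; in the product it has three, with C1 added. The product is a five-membered ring of C7, N4, N6, C3 and C1 that carries no formal charge. N4 and N6 are neighbours in the ring. C1 is its methylene carbon, bonded to C7 and C3, and the one ring atom with no double bond. One set of geometries, optimised at B3LYP-D3(BJ)/def2-SVP, serves both levels; each reaction energy is taken between the reactant and the product, each at its lowest located minimum; electronic energies in the gas phase are used throughout. At M06-2X/def2-TZVP this step's reaction energy is -40.4 kcal/mol; at ωB97M-V/def2-TZVP it is -46.6 kcal/mol; the shift is -6.2 kcal/mol. In this class, with 133 steps counted, the shift has its median at -5.8 kcal/mol; -6.5 kcal/mol to -5.1 kcal/mol holds eight of ten; this step is among those counted and lies inside that span. Given a further step of the class, the reaction energy at ωB97M-V/def2-TZVP is estimated as the one at M06-2X/def2-TZVP less 5.8 kcal/mol, allowing 0.7 kcal/mol, as far as that span reaches from the median; the margin is on the shift between the two levels alone, not on how accurate either level is. For this step the rule yields -40.4 kcal/mol less 5.8 kcal/mol, that is -46.2 kcal/mol; at ωB97M-V/def2-TZVP the calculation gives -46.6 kcal/mol, 0.4 kcal/mol away, inside the margin.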